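`Cl[C:3]1=[C:5](c2ccccn2)[O:8][C:9](=[O:1])[C:6]1=[O:2]`

The reactant is a five-membered ring of C3, C5, O8, C9 and C6, with O8 as its only ring oxygen. Chlorine sits on C3 and a pyridyl group sits on C5, and a double bond joins C3 to C5. Next along the ring, O8 links C5 to C9. C9 bears the carbonyl oxygen O1, and its neighbour C6 bears the carbonyl oxygen O2, so two carbonyl carbons stand side by side in the ring. C6 is also bonded to C3, which completes the ring. With atom labels, the reaction is drawn as `Cl[C:3]1=[C:5](c2ccccn2)[O:8][C:9](=[O:1])[C:6]1=[O:2]>>[O+:1]#[C-:9].Cl[C:3]([C:5](c1ccccn1)=[O:8])=[C:6]=[O:2]`. The step drawn here, read from left to right, is a loss of carbon monoxide from a furan-2,3-dione to an alpha-oxoketene.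

Two ring bonds break, O8-C9 and C9-C6, and both of them are bonds to C9. C9 therefore leaves the ring with O1 as carbon monoxide, and C9-O1 becomes the triple bond of that small molecule. What remains is an open chain. O8-C5 rises to a double bond, so O8 becomes a ketone oxygen on C5. C6-C3 rises to a double bond and C3-C5 drops to a single bond, while C6 keeps O2, which gives the ketene end of the chain. The chlorine stays on C3 and the pyridyl group stays on C5.

Which of the two bonds at C9 should give way first? The forecaster reasoned that C9-C6 should be the weak one because it joins two adjacent carbonyl carbons that would both be electron poor. The forecaster thought that stretching this bond would let C6 start building its ketene unit with O2. O8-C9 was thought to be harder to break because oxygen lone-pair donation should give it partial double-bond character. From this one would expect C9-C6 to lengthen first and most, with O8-C9 following only after the transition state. The forecaster concluded that a path with a single transition state would in effect run in two stages. The forecaster pictured the energy being recovered only late, and it expected a central transition state. At that central point C9-C6 should be well stretched while O8-C9 should only be starting to lengthen. The forecaster reasoned that the chlorine and the pyridyl group should stabilise the ketene product and lower the barrier somewhat.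

The calculation now takes up the same ring. The level is B3LYP-D3(BJ)/def2-SVP in the gas phase and the energies are given in electronic energy, unless something else is named; a barrier is counted from the minimum at the reactant end of the path. The charges are IAO charges and the bond orders are of Wiberg's kind, in the IAO basis. The atoms to look at on the climb are C9 and its two ring neighbours, O8 and C6. 25% into the stretch of the path in which the bonds change, the electronic energy at B3LYP-D3(BJ)/def2-SVP in the gas phase stands at 26.2 kcal/mol above the minimum at the reactant end of the path; O8-C9 is 1.83 Å long (bond order 0.49), C9-C6 is 1.76 Å long (0.70).

Do the two bonds at C9 change together or one after the other? O8-C9 reaches half of its change at 25% of the stretch of the path in which the bonds change, and C9-C6 reaches half of its change at 44% of that stretch. The blind forecast that C9-C6 would change before O8-C9 along the path does not hold: along the path C9-C6 lags behind O8-C9.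

Where does the transition state lie? The transition state lies at 53% of the stretch of the path in which the bonds change. And what do the two bonds at C9 look like there? 53% into the stretch of the path in which the bonds change, the electronic energy at B3LYP-D3(BJ)/def2-SVP in the gas phase stands at 34.8 kcal/mol above the minimum at the reactant end of the path; O8-C9 is 2.14 Å long (bond order 0.20), C9-C6 is 2.12 Å long (0.32). O8-C9 is further along than C9-C6 at the transition state. As to its position on the path, the blind forecast that the transition state would be central does not hold: judged by how far the bond changes have come, the transition state is late.

How high is this saddle point? The calculation gives a barrier in electronic energy above the minimum at the reactant end of the path at B3LYP-D3(BJ)/def2-SVP in the gas phase that comes to 34.8 kcal/mol. Beside it stands a barrier in electronic energy above the minimum at the reactant end of the path at ωB97M-V/def2-TZVP//B3LYP-D3(BJ)/def2-SVP in the gas phase that comes to 33.1 kcal/mol. On the height of the climb, the blind forecast of 30.0 kcal/mol for the barrier in electronic energy above the minimum at the reactant end of the path at B3LYP-D3(BJ)/def2-SVP in the gas phase came out 4.8 kcal/mol too low. The blind forecast that the path would run in two stages does not hold: the path runs in one stage.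

Beyond the saddle point, the thing to look at is how far C9 stands from O8 and from C6. 98% into the stretch of the path in which the bonds change, the electronic energy at B3LYP-D3(BJ)/def2-SVP in the gas phase stands at 30.7 kcal/mol above the minimum at the reactant end of the path; O8-C9 is 2.50 Å long (bond order 0.07), C9-C6 is 2.67 Å long (0.05). The point at 98% of that stretch is not the path's end: its energy stands 6.0 kcal/mol above the minimum at the product end of the path. The step has a 24.7 kcal/mol reaction energy in electronic energy between the minima at the two ends of the path at B3LYP-D3(BJ)/def2-SVP in the gas phase.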